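The reactant `N[c:9]1o[nH:6][c:2](=[O:3])[cH:1]1` is a five-membered ring. C9 carries an amino group and is bonded to the ring oxygen and to C1. That oxygen is bonded to N6, which bears a hydrogen. N6 is joined to the carbonyl carbon C2, whose oxygen is O3, and C2 is joined to C1, a carbon with one hydrogen. In the product `N[C:9]1([CH:1]=[C:2]=[O:3])O[NH:6]1`, C9 sits in a three-membered ring with the oxygen and N6, keeps its amino group, and holds a side arm made of C1, C2 and O3. Two bonds form or break as drawn. N6-C9 forms. N6-C2 breaks. The reacting atoms N6, C2, C1 and C9 make up a ring of four atoms at the transition state.

From the structures alone one would expect a costly step. The forecaster reasoned that the reactant would give up the delocalization of its ring and the conjugation between N6 and the carbonyl group. It reasoned that the product would offer only a small ring and a cumulated side arm in return. The forecaster thought that the amino group and the ring oxygen could support C9 as the nitrogen arrives, and it thought that this would be the one helpful feature. The forecaster concluded that the barrier should be set accordingly, and that the transition state should lie late. On the sequence, the forecaster argued that the five-membered ring would have to open enough for the nitrogen to reach its new partner, so that cleavage should advance ahead of closure. The forecaster expected one stage through one transition state, since it thought that a ring-opened form would not be a minimum.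

Two conventions come next. For the energies, barriers are counted from the minimum at the reactant end of the path; unless something else is named they are given in electronic energy, in the gas phase, at B3LYP-D3(BJ)/def2-SVP. For the bonds, the charges are IAO charges and the bond orders are of Wiberg's kind, in the IAO basis.

The path is now followed from the reactant end. What to look at is the pair of distances from N6, one to the carbonyl carbon and one to the amino-bearing carbon. 26% into the stretch of the path in which the bonds change, the electronic energy at B3LYP-D3(BJ)/def2-SVP in the gas phase stands at 43.8 kcal/mol above the minimum at the reactant end of the path; N6-C9 is 2.15 Å long (bond order 0.03), N6-C2 is 1.82 Å long (0.68).

Where does the top of the path lie? The transition state comes at 65% of the stretch of the path in which the bonds change. On its position, the blind forecast that the transition state would be late holds: judged by how far the bond changes have come, the transition state is late. At the top the calculation gives a barrier of 68.4 kcal/mol in electronic energy above the minimum at the reactant end of the path at B3LYP-D3(BJ)/def2-SVP in the gas phase. On the same geometries the calculation gives a barrier of 66.8 kcal/mol in electronic energy above the minimum at the reactant end of the path at ωB97M-V/def2-TZVP//B3LYP-D3(BJ)/def2-SVP in the gas phase. On the height, the blind forecast of 58.0 kcal/mol for the barrier in electronic energy above the minimum at the reactant end of the path at B3LYP-D3(BJ)/def2-SVP in the gas phase came out 10.4 kcal/mol too low.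

How do the two bonds at N6 stand relative to each other? N6-C2 reaches half of its change at 42% of the stretch of the path in which the bonds change, and N6-C9 reaches half of its change at 68% of that stretch. At the saddle point itself, at the transition state, N6-C9 is less advanced than N6-C2. On the sequence, the blind forecast that N6-C2 would change before N6-C9 along the path has the numbers leaning its way: they put N6-C2 ahead, though not by enough on every measure for a firm call.

On the number of stages, the forecast that the path would run in one stage holds: the path has a single stage.

Beyond the top, the same two distances are read again near the product end, where the three-membered ring and the side arm are in place. 99% into the stretch of the path in which the bonds change, the electronic energy at B3LYP-D3(BJ)/def2-SVP in the gas phase stands at 53.0 kcal/mol above the minimum at the reactant end of the path; N6-C9 is 1.50 Å long (bond order 0.86), N6-C2 is 2.39 Å long (0.06).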